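`Clc1cccc([C:3](/[CH:1]=[CH:5]\[CH:2]=[CH2:8])=[CH2:9])c1>>Clc1cccc([C:3]2=[CH:1][CH:5]=[CH:2][CH2:8][CH2:9]2)c1`

`OC[C:3](/[CH:1]=[CH:5]\[CH:2]=[CH2:8])=[CH2:9]>>OC[C:3]1=[CH:1][CH:5]=[CH:2][CH2:8][CH2:9]1`

The pair shown is made of two reactions of a single class: from left to right as drawn, a 6 pi electrocyclic ring closure each time.

Single change between the two: the group on C3, a phenyl ring with chlorine meta to the attachment point in the 3-chlorophenyl member, and a methylene carbon carrying a hydroxyl group in the hydroxymethyl member. The rest holds for both members. Left-hand side: an open chain of six carbons running C9, C3, C1, C5, C2, C8, with double bonds at C3-C9, C5-C1 and C8-C2. Right-hand side: a six-membered carbon ring with two double bonds in it. C8-C9 is the one new bond, and it joins the two chain ends, so the ring closes there. C3-C9, C5-C1 and C8-C2 each drops to a single bond, so those three double bonds are gone. C1-C3 and C2-C5 each rises to a double bond. Position of the group: on the left-hand side it sits on C3, an atom whose bonds change, between C9 and C1. On the right-hand side it sits on the same atom, now a ring atom, double-bonded to C1 and singly bonded to C9. The chlorine and the hydroxyl oxygen stand further off, beyond the atom attached to C3.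

The four reaction energies are electronic energies, computed at B3LYP-D3(BJ)/def2-SVP; two reaction energies within 1.0 kcal/mol of each other are too close to call; otherwise the more negative one is named as the lower; one definition serves both members: right-hand side less left-hand side, taken between the reactant and the product, each at its lowest located minimum; the four numbers rest on the structures optimised in the gas phase.

For the reaction energy in the gas phase the calculation returns -21.6 kcal/mol for the 3-chlorophenyl member and -20.1 kcal/mol for the hydroxymethyl member; the two differ by 1.5 kcal/mol, with the 3-chlorophenyl member the lower.

In a conductor-like polarizable continuum model of toluene the reaction energy of the 3-chlorophenyl member is -21.5 kcal/mol and that of the hydroxymethyl member -20.0 kcal/mol: the 3-chlorophenyl member is lower in reaction energy by 1.5 kcal/mol.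

The difference, the hydroxymethyl member's reaction energy less the 3-chlorophenyl member's, is what a formal exchange would cost or give: the hydroxymethyl member's reaction forwards together with the 3-chlorophenyl member's backwards.

The 3-chlorophenyl member's reaction energy shifts by +0.1 kcal/mol between the gas phase and the conductor-like model of toluene; the hydroxymethyl member's shifts by +0.1 kcal/mol: the difference stays at +1.5 kcal/mol, the same to the tenth.

From 88 reactions of this class 108 pairs were formed and counted: the median sizes are 0.2 kcal/mol for the shift of a reaction energy and 0.1 kcal/mol for the change of a difference; in eight pairs out of ten the change stays at 0.3 kcal/mol or less; ranking is possible in the gas phase for 81 pairs: in the conductor-like model of toluene the ranking comes out the same in 77, opposite in none, too close to call in 4; this pair is part of that count.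

Looking ahead to the next pair of this class, carry the difference in the gas phase over unchanged; eight times out of ten the difference in the conductor-like model of toluene lies within 0.3 kcal/mol of that; the ranking is kept in 77 of 81 ranked pairs; single reaction energies are shifted at least twice as much, 0.2 kcal/mol against 0.1 kcal/mol in the median; the counts compare one setting with the other and give no verdict on the continuum model.

The rule holds exactly here: the difference is the same to the tenth at both settings; the 3-chlorophenyl member stays the lower member, in the gas phase and in the conductor-like model of toluene.

How often such an estimate holds was counted on some computed cases of the class; for further cases it may hold less often.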